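Read off the drawing of `C=[C:5]([O:2]N)/[C:9](C)=[C:6](/C)N>>C=[C:5]=[C:9](C)[C:6](C)(N)[O:2]N`, an aminooxy group sits on C5, bonded through its oxygen O2, and a methylene end stands on the same carbon. C6 carries an amino group and a methyl group. C9, the carbon joined to both C5 and C6, carries a methyl group of its own.

A class here gathers steps in which the same bonds change; in this step a carbon-oxygen bond forms, a carbon-oxygen bond breaks, a carbon-carbon single bond becomes a double bond and a carbon-carbon double bond becomes a single bond; its fellow members are steps that start from one molecule, from two public data sets, recomputed here. Membership goes by the changing bonds and by which of them share an atom, not by what else the molecule bears; the largest member has 10 non-hydrogen atoms.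

What is the reactant? It is an open chain of four carbons, the methylene carbon, C5, C9 and C6, with a carbon-carbon double bond at each end and C5-C9 drawn as a single bond. Each of the two nitrogens bears two hydrogens, and the molecule carries no formal charge.

Which bonds change, and between which atoms? C5-O2 breaks and C6-O2 forms in the same step. C5 and C6 are both joined to C9, so the new carbon partner of O2 stands two bonds along the chain from the old one. In the chain, C9-C6 drops to a single bond and C5-C9 rises to a double bond. At the saddle point the reacting atoms O2, C5, C9 and C6 form a ring of four atoms.

What is new in the product? It is an allene: C5 now bears two double bonds, to the methylene carbon and to C9, and C6 bears four single bonds, to C9, its methyl group, its amino group and O2.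

Both barriers count from the minimum at the reactant end of the path, at B3LYP-D3(BJ)/def2-SVP, with geometries and harmonic frequencies of that level, as an ideal gas at 298.15 K and 1 atm; in this class one molecule passes through the saddle point. Zero-point energy, thermal enthalpy and entropy all change on the way up; the first two changes, and minus the temperature times the third, make the electronic barrier a free energy of activation. A correction of -1.4 kcal/mol leads from this step's barrier of 55.7 kcal/mol in electronic energy to 54.3 kcal/mol in free energy. Among 284 steps of this class the correction runs from -3.3 kcal/mol to -0.7 kcal/mol in four cases of five, with -2.2 kcal/mol as its median; the step told here lies inside that range. A margin of 1.5 kcal/mol around the electronic barrier less 2.2 kcal/mol took in at least four in five of these steps: keep it for a further step. 55.7 kcal/mol less 2.2 kcal/mol leaves 53.5 kcal/mol; computed: 54.3 kcal/mol; the gap, 0.8 kcal/mol, lies inside the margin.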